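I start at the reactant end, with every bond still as drawn. Two molecules lie side by side: `[C-:9]#[O+:6]` and `CO[C:2](=O)[NH:8]O`. The target is `CO[C:2](=O)[C:9](=[O:6])[NH:8]O`.

I read the connections. In the carbamate, C2 is the ester carbonyl carbon. It carries the methoxy group, its own oxygen, and N8. N8 carries a hydrogen and a hydroxyl group. In the small partner, C9 is bonded only to O6.

Now the product. C9 stands between C2 and N8. So C9-C2 forms, N8-C9 forms, and N8-C2 breaks. That is an insertion of one carbon into the carbon-nitrogen bond. C2, C9 and N8 make a three-membered ring at the transition state. O6 hangs outside that ring, on C9.

My questions. Which of the three ring bonds changes first? Where on the path does the transition state lie? How high is it?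

I need a measure for the bonds: by bond order is meant the Wiberg bond order in the IAO basis. I need a convention for the energies as well: barriers are counted from the complex of the two partners; unless something else is named they are given in electronic energy, in the gas phase, at B3LYP-D3(BJ)/def2-SVP.

I take the sequence of the two bonds at C9. In the calculation, along the path C9-C2 changes before N8-C9. Then the old bond against the new carbon-carbon bond: along the path C9-C2 changes before N8-C2. That leaves the two bonds at nitrogen, and here along the path N8-C9 and N8-C2 change together.

Next, the position of the top. The computed path says that the transition state comes at 43% of the stretch of the path in which the bonds change.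

Now the height. The saddle point stands as a barrier of 55.8 kcal/mol in electronic energy above the complex of the two partners at B3LYP-D3(BJ)/def2-SVP in the gas phase. A single-point energy on the same geometry yields a barrier of 63.1 kcal/mol in electronic energy above the complex of the two partners at ωB97M-V/def2-TZVP//B3LYP-D3(BJ)/def2-SVP in the gas phase.

I walk on past the top. What do I look at there? The three ring distances, side by side. N8 sits between its old partner C2 and its new partner C9, and I want both lengths at once. I find that at 50% of the stretch of the path in which the bonds change the electronic energy at B3LYP-D3(BJ)/def2-SVP in the gas phase is 53.5 kcal/mol above the complex of the two partners, with C9-C2 at 1.54 Å (bond order 0.83), N8-C9 at 1.67 Å (0.68), N8-C2 at 1.73 Å (0.49).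

What to look at next? The ring has to open on the N8-C2 side, leaving C9 as the bridge. So I go to the product end and check the same three bonds again, along with what remains of the energy. There, at 99% of that stretch the energy is 9.6 kcal/mol, with C9-C2 at 1.53 Å (bond order 0.88), N8-C9 at 1.42 Å (1.02), N8-C2 at 2.31 Å (0.03).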